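How high is the barrier of the step `N[C@H](C(=O)N[c:8]1cc(SCC(=O)O[C@@H]2C[C@]([C@@H](O)[C@@H]([C@]34CCC(=O)[C@H]3[C@@]2(C)[C@H](C)CC4)C)(C=C)C)c[n:5][cH:3]1)C(C)C.[CH3:2]>>C1C[C@H]([C@]2(C)[C@H]3[C@@]1(CCC3=O)[C@@H](C)[C@@H]([C@](C[C@H]2OC(=O)CSC1C=[N:5][C@H:3]([C:8](NC(=O)[C@H](C(C)C)N)C=1)[CH3:2])(C)C=C)O)C`, and how long is the C3-C2 bond at its transition state?

The forecaster reasoned that C3 would turn tetrahedral and that the unpaired electron would be shared among C8 and N5 and the ring carbon bearing sulfur. The change drawn is an attack of a small carbon radical on a carbon of a six-membered aromatic ring. The ring nitrogen should help a little. The forecaster judged C3 to be relatively electron-poor and the methyl radical to be weakly nucleophilic. N5 could carry some spin in the product, and that should help as well. The amido group on C8 and the sulfur should both stabilise the developing radical through their lone pairs. That effect should lower the barrier only slightly, because only a fraction of it would be felt at an early transition state. The forecaster reasoned that donation from the amido group would slightly offset the electron-poor character of the ring. The large polycyclic framework should matter little. The forecaster concluded that the barrier would lie somewhat below that for benzene. The step should release energy, so the transition state should be early and the forming bond should be long.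

C3-C2 is the new bond. For it, the calculation shows C3-C2 at 1.54 Å in the path's last minimum and a C3-C2 distance of 2.22 Å at the saddle. The guess of 2.30 Å for C3-C2 is 0.08 Å longer than the calculated value.

In the drawn product C3-C8 and N5-C3 are single bonds. These two ring bonds at C3 come out with a C3-C8 length of 1.39 Å in the path's first minimum and an N5-C3 distance of 1.32 Å at the path's start. Next come a C3-C8 distance of 1.42 Å at the saddle and an N5-C3 distance of 1.35 Å at the saddle point. The third picture has C3-C8 of length 1.50 Å at the end of the path and an N5-C3 distance of 1.45 Å at the path's end.

Now to the energies: barriers start from the separated molecules, as gas-phase electronic energy. A neural network potential named OrbMol v2 produced both geometries and energies. The energy balance of the step is a -24.8 kcal/mol reaction energy, between the isolated, relaxed molecules of the two sides. The step has a 5.8 kcal/mol barrier. The blind forecast of 7.0 kcal/mol for the barrier lies 1.2 kcal/mol over the calculated value. The path began from a single starting conformer. The potential stands in for ωB97M-V in def2-TZVPD. To match DFT on similar steps, the energy of the separated reactants was raised by four tenths of a kcal/mol.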